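Two new bonds have to be made in `Cl/[CH:8]=[CH:9]/[CH:4]=[CH2:2].CC(=O)/[CH:1]=[CH:5]/C(F)(F)F>>CC(=O)[C@H:1]1[CH2:2][CH:4]=[CH:9][C@H:8](Cl)[C@@H:5]1C(F)(F)F`: C2-C1 and C8-C5. The step drawn here, read from left to right, is a Diels-Alder reaction. The diene is a chain of four carbons, C8, C9, C4 and C2, with double bonds at C9-C8 and C2-C4, joined by the single bond C4-C9. C8 carries a chlorine atom and one hydrogen, and the chlorine stands trans to C4 across the C9-C8 double bond. C9 and C4 each carry one hydrogen and nothing else. C2 is a plain methylene end. The other partner is a ketone whose acetyl group sits on an alkene: C1 and C5 are joined by a double bond, C1 carries the acetyl group, and C5 carries the trifluoromethyl group. Those two groups stand trans across C1-C5, and each of the two alkene carbons has one hydrogen. The methylene end C2 bonds to C1, the carbon with the acetyl group. C8, the carbon with the chlorine, bonds to C5, the carbon with the trifluoromethyl group. The remaining changes are in bond order: C9-C8, C2-C4 and C1-C5 each drop to a single bond, and C4-C9 rises to a double bond. At the saddle point the reacting atoms form a ring of six atoms, and the shape there is exo, with the acetyl carbonyl group s-cis to the C1-C5 double bond. The product `CC(=O)[C@H:1]1[CH2:2][CH:4]=[CH:9][C@H:8](Cl)[C@@H:5]1C(F)(F)F` is a cyclohexene, its six carbons closed into a ring by C2-C1 and C8-C5, with the double bond at C4-C9 and stereocentres at C1, C8 and C5. Electronic energies in the gas phase, barriers from the separated molecules; both levels on geometries from B3LYP-D3(BJ)/def2-SVP. From B3LYP-D3(BJ)/def2-SVP to B3LYP-D3(BJ)/def2-TZVP this step's barrier goes from 8.6 kcal/mol to 14.1 kcal/mol: by +5.5 kcal/mol. Over 3,831 steps of the class, computed alike, that change has a median of +4.1 kcal/mol; its middle eight tenths run from +3.3 kcal/mol to +5.1 kcal/mol: this step lies over the upper end of that span. Add the class's median to a barrier at B3LYP-D3(BJ)/def2-SVP: in eight of ten or more of these steps the sum lay within 1.0 kcal/mol of the barrier at B3LYP-D3(BJ)/def2-TZVP; on a next step of the class allow for as much. Tried on this step: 12.7 kcal/mol expected, 14.1 kcal/mol found at B3LYP-D3(BJ)/def2-TZVP: off by 1.4 kcal/mol, outside the allowance.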